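`c1ccc(/[CH:9]=[CH:7]\[CH2:3][O:6][C:2]#[N:4])cc1>>c1ccc([C@H:9]([N:4]=[C:2]=[O:6])[CH:7]=[CH2:3])cc1`

`CC(C)O/[CH:9]=[CH:7]\[CH2:3][O:6][C:2]#[N:4]>>CC(C)O[C@@H:9]([CH:7]=[CH2:3])[N:4]=[C:2]=[O:6]`

One class holds both reactions shown: taken from left to right as drawn, either one is a [3,3]-sigmatropic rearrangement of an allylic cyanate or thiocyanate to an isocyanate or isothiocyanate.

The single change between the two structures is the group on C9: a phenyl ring in the phenyl member, an isopropoxy group, bound through its oxygen, in the isopropoxy member. On the left-hand side of each reaction stands an allylic cyanate: the chain C9, C7, C3 has a double bond C7-C9, and C3, a methylene carbon, carries O6, which bears the cyano group made up of C2 and N4. On the right-hand side stands an isocyanate: N4 is bound to C9, the chain ends in a vinyl group made up of C7 and C3, and O6 is a terminal oxygen on C2. In both members the right-hand side has the new bond N4-C9, and O6-C3 is lost. C7-C9 drops to a single bond, and C3-C7 rises to a double bond. C2-O6 rises to a double bond, while N4-C2, triple on the left-hand side, is double on the right-hand side. On the left-hand side the changed group stands on an alkene carbon at the chain end opposite C3; on the right-hand side its carbon bears N4, C7 and a hydrogen, so on both sides the group sits on an atom whose bonds change.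

Either member's reaction energy is a difference between the reactant and the product, each at its lowest located minimum: right-hand side less left-hand side; the four numbers rest on the structures optimised at B3LYP-D3(BJ)/def2-SVP; reaction energies are ranked with their signs, the more negative being the lower, and not ranked at 1.0 kcal/mol or less apart; gas phase and electronic energy are common to the four reaction energies. Taken at M06-2X/def2-TZVP, the reaction energy is -23.3 kcal/mol in the phenyl member's case and -21.4 kcal/mol in the isopropoxy member's, so that the phenyl member lies 1.9 kcal/mol lower. The phenyl member has a reaction energy of -25.2 kcal/mol at ωB97M-V/def2-TZVP, the isopropoxy member one of -23.0 kcal/mol; the two differ by 2.2 kcal/mol, with the phenyl member the lower. The isopropoxy member's reaction energy less the phenyl member's equals the energy of an exchange on paper, in which the isopropoxy member's reaction runs forwards and the phenyl member's backwards. On going from M06-2X/def2-TZVP to ωB97M-V/def2-TZVP the reaction energy of the phenyl member shifts by -1.9 kcal/mol, the one of the isopropoxy member by -1.6 kcal/mol: the difference goes from +1.9 kcal/mol to +2.2 kcal/mol, a change of 0.3 kcal/mol. From 148 reactions of this class 206 pairs were formed and counted: the median sizes are 1.7 kcal/mol for the shift of a reaction energy and 0.4 kcal/mol for the change of a difference; in eight pairs out of ten the change stays at 0.7 kcal/mol or less; of 148 pairs with a lower member at M06-2X/def2-TZVP, that member is still the lower at ωB97M-V/def2-TZVP in 142, the other one in none, and the call is too close in 6; this pair is part of that count. Given a further pair from this class, carry the difference at M06-2X/def2-TZVP over unchanged; eight times out of ten the difference at ωB97M-V/def2-TZVP lies within 0.7 kcal/mol of that; the ranking is kept in 142 of 148 ranked pairs; for a single reaction energy the median shift is 1.7 kcal/mol, two times the difference's 0.4 kcal/mol or more; agreement between the two settings is counted; the accuracy of either level is a separate matter. This pair's own difference changes by 0.3 kcal/mol between the two settings, within the rule's 0.7 kcal/mol; the phenyl member stays the lower member, at M06-2X/def2-TZVP and at ωB97M-V/def2-TZVP.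

How often such an estimate holds was counted on some computed cases of the class; for further cases it may hold less often.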